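`CO[C@@H]1[C@@H](C=O)[C@H:5]2[CH:4]=[N:9][C@:6]1(C)[N:1]=[N:3]2`

A methyl group sits on C6, a methoxy group on the ring carbon next to C6, and a formyl group on the ring carbon next to C5: `CO[C@@H]1[C@@H](C=O)[C@H:5]2[CH:4]=[N:9][C@:6]1(C)[N:1]=[N:3]2>>CO[C@@H]1[C@@H](C=O)[CH:5]=[CH:4][N:9]=[C:6]1C.[N:3]#[N:1]`.

The step drawn here, read from left to right, is a retro-Diels-Alder loss of dinitrogen from the bridged adduct of an azine and an alkene or allene.

What stands on the left? The reactant `CO[C@@H]1[C@@H](C=O)[C@H:5]2[CH:4]=[N:9][C@:6]1(C)[N:1]=[N:3]2` is a bicycle with C5 and C6 as its bridgeheads. Three bridges of two atoms each join them: N1 and N3, then C4 and N9, then the carbon bearing the formyl group and the carbon bearing the methoxy group.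

What stands on the right? There are two molecules. One is dinitrogen, `N#N`. The other is `CO[C@H]1C(C)=NC=C[C@@H]1C=O`, a ring of six atoms with one nitrogen in it.

What becomes of the bridgeheads? C5 and C6 are both stereocentres in the adduct as drawn. On the right, C5 bears one hydrogen and C6 bears the methyl group, and both are doubly bonded ring atoms.

Which bonds are gone, and which are new? C6-N1 breaks and N3-C5 breaks, and these two are the only bonds lost between atoms. That releases the N1 and N3 pair as a separate molecule. No pair of atoms that stood apart on the left is bonded on the right.

Which bonds change their drawn order? N1-N3 rises to a triple bond. C6-N9 rises to a double bond. C5-C4 rises to a double bond. C4-N9 drops to a single bond.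

Each reaction energy is the difference between the separate, relaxed molecules of the two sides: what the product side has, less what the reactant side has; the class is one in which one molecule becomes two; the geometries, the harmonic frequencies and the energies all come from one level, B3LYP-D3(BJ)/def2-SVP in the gas phase.

This step's reaction energy is -31.2 kcal/mol in electronic energy and -35.2 kcal/mol with zero-point energy: a correction of -4.0 kcal/mol.

Zero-point energy is what vibrations hold even at absolute zero; two molecules made from one have fewer vibrations together than the one had.

Taking every class together, over 8,144 computed steps in which one molecule becomes two, none larger than 24 non-hydrogen atoms, the correction has a median of -3.8 kcal/mol, and four in five lie between -5.0 kcal/mol and -2.4 kcal/mol; so a step of no known class is estimated by its electronic reaction energy less 3.8 kcal/mol, with 1.4 kcal/mol as the margin.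

For the 538 steps counted in this class alone the correction has a median of -4.1 kcal/mol and spans -4.4 kcal/mol to -3.8 kcal/mol in four cases of five; the step told here stands inside that range.

With the class known, take 4.1 kcal/mol off a further step's electronic reaction energy to get the one with zero-point energy, with a margin of 0.3 kcal/mol, as far as that range reaches from the median; both margins are on the correction between the two kinds of energy, neither on the level's own error.

For this step the count of molecules alone leads to -35.0 kcal/mol, the calculation to -35.2 kcal/mol: a gap of 0.2 kcal/mol, inside the count's margin of 1.4 kcal/mol.

By the class's rule the estimate is -31.2 kcal/mol less 4.1 kcal/mol, or -35.3 kcal/mol: a gap of 0.1 kcal/mol to the computed -35.2 kcal/mol, inside that rule's margin of 0.3 kcal/mol; the nearer estimate is the class's.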